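`CC(C)O/C=[C:8]1\[CH2:7][C:2](=O)[O:1]1`

Three different environments lie around the reacting atoms of this lactone: a carbonyl group at C2, a bare methylene carbon at C7, and at C8 an exocyclic double bond to a carbon that carries one hydrogen and an isopropoxy group. The reaction as drawn is `CC(C)O/C=[C:8]1\[CH2:7][C:2](=O)[O:1]1>>CC(C)OC=[C:8]=[O:1].O=[C:2]=[CH2:7]`. The step drawn here, read from left to right, is a [2+2] cycloreversion of a 4-alkylidene beta-lactone to two ketenes.

The lactone ring has four atoms: O1, C2, C7 and C8. C2 is bonded to the ring oxygen O1, to C7 and to its own carbonyl oxygen, which lies outside the ring. C7 bears two hydrogens and links C2 to C8. C8 is bonded to O1 and C7 and holds the exocyclic double bond. The isopropoxy group stands one atom away from C8 and is attached to no atom of the ring.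

All four ring bonds take part. Two bonds break, and they share no atom: C7-C8 breaks, and C2-O1 breaks. The ring therefore comes apart into two fragments of two ring atoms each. In one of them, C7-C2 rises to a double bond. In the other, O1-C8 rises to a double bond. The exocyclic double bond at C8 and the carbonyl group at C2 remain as drawn, and every hydrogen remains on its carbon. C2 and C8 each end up with two double bonds: the unsubstituted ketene `[CH2:7]=[C:2]=O` holds C2 and C7, and the substituted ketene `CC(C)OC=[C:8]=[O:1]` holds C8 and O1, with the isopropoxy group on the carbon next to C8.

The geometries come from B3LYP-D3(BJ)/def2-SVP; the barriers, electronic energies in the gas phase, count from the reactant at its lowest located minimum. 49.3 kcal/mol at B3LYP-D3(BJ)/def2-SVP, 45.4 kcal/mol at B3LYP-D3(BJ)/def2-TZVP: this step's barrier moves by -3.9 kcal/mol between the two. Eight of ten of the 42 steps of its class computed alike show a move between -4.5 kcal/mol and -3.4 kcal/mol, with a median of -4.1 kcal/mol: this step lies inside that span. A next step of this class computed alike: its barrier at B3LYP-D3(BJ)/def2-SVP plus the class's median, give or take 0.7 kcal/mol, is what to expect at B3LYP-D3(BJ)/def2-TZVP: it held in eight of ten or more of these steps. This step's own sum, 45.2 kcal/mol, misses its barrier at B3LYP-D3(BJ)/def2-TZVP by 0.2 kcal/mol: within the allowance; taken as it is, the barrier at B3LYP-D3(BJ)/def2-SVP misses that at B3LYP-D3(BJ)/def2-TZVP by 3.9 kcal/mol; this step is itself among the 42 steps counted.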